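How high is the barrier when this carboxylate meets allyl bromide, and how long are the bonds that form and break at the saddle point?

Take it slowly, and start with what the forecaster could see: the structures, the bonds that change, and no number from any calculation. The reaction as drawn is `c1cnc(nc1)N1CCN([C@H]2C[C@@H]([C:8](=O)[O-:7])NC2)CC1.C=C[CH2:6][Br:9]>>c1nc(N2CCN(CC2)[C@H]2C[C@H](NC2)[C:8]([O:7][CH2:6]C=C)=O)ncc1.[Br-:9]`. The step is a displacement of halide from an alkyl halide by a carboxylate. In the substrate, C8 is the carboxylate carbon, O7 bears the formal negative charge, and C8 sits on a ring of five atoms that holds a ring nitrogen. In the allyl bromide, C6 is joined to Br9 and to the vinyl group. Across the reaction O7-C6 forms and C6-Br9 breaks. In the product O7 is bonded to C6, and Br9 has left as bromide.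

The forecaster pictured a single backside attack of O7 on C6. It reasoned that a carboxylate was a fairly weak delocalised nucleophile, so a real barrier should remain. The forecaster thought the ring amine hydrogen would steady the carboxylate and lose part of that help as charge left the oxygen. The vinyl group should stabilise the transition state compared with a simple primary halide. The forecaster concluded that the step should be clearly exothermic with its charge unscreened, and it expected a transition state between early and central. It expected C6-Br9 to be stretched but short of any extreme, and it expected O7-C6 to stay clearly longer than its final length.

Now the calculation. The scale is gas-phase free energy (low modes after Grimme, 1 atm and 298 K), from the complex of the two partners, except where stated. Energies and coordinates were produced by OrbMol v2, a neural network potential.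

For the step itself the calculation finds a barrier of 14.4 kcal/mol. The blind forecast of 13.0 kcal/mol for the barrier came out 1.4 kcal/mol too low. One initial conformer underlies the barrier.

Next come the bonds at the saddle point. GFN2-xTB gave charges and Wiberg bond orders. The bond inside the carboxylate shows a bond order of 1.38 for C8-O7 at the saddle point. The two bonds to C6 appear as a bond order of 0.27 for O7-C6 and a bond order of 0.48 for C6-Br9.

Now the lengths, beginning on the bromine side, where the optimised structures show C6-Br9 at 1.99 Å at the path's reactant end and a C6-Br9 distance of 2.47 Å in the transition structure. The forecast of 2.33 Å for C6-Br9 lay 0.14 Å too short.

The oxygen side remains. Here the structures show an O7-C6 length of 1.44 Å at the path's end and an O7-C6 distance of 2.09 Å in the transition state. The guess of 2.05 Å for O7-C6 turned out 0.04 Å too short. The potential mimics ωB97M-V with def2-TZVPD.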